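`Cl[C:1](=[CH2:6])[CH:5]=[O:2].C1CO[CH:8]=[CH:3]C1`

Let us put the bond changes on the board. C6-C8 forms and O2-C3 forms; those are the two new bonds. C6-C1 drops to a single bond, C5-O2 drops to a single bond, C8-C3 drops to a single bond, and C1-C5 rises to a double bond. The partners are `Cl[C:1](=[CH2:6])[CH:5]=[O:2]`, where C1 carries the chlorine and joins the methylene end C6 to the aldehyde carbon C5, and `C1CO[CH:8]=[CH:3]C1`, where C8 sits next to the ring oxygen and C3 next to a ring methylene. The product is `Cl[C:1]1=[CH:5][O:2][C@H:3]2CCCO[C@H:8]2[CH2:6]1`, two rings sharing the edge between C3 and C8.

At the saddle point the reacting atoms form a ring of six atoms, and the approach we have located is the exo one. We optimise that saddle point and the minima on both sides once, and every other level is a single point on those structures. What do we want to know? How high is the barrier at the level of the geometries, and what does each other level give for it? How many kilocalories lie between one answer and another?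

We need a convention now: the level is B3LYP-D3(BJ)/def2-SVP in the gas phase and the energies are given in electronic energy, unless something else is named; a barrier is counted from the separated molecules.

For the level of the geometries, our calculation yields a barrier in electronic energy above the separated molecules at B3LYP-D3(BJ)/def2-SVP in the gas phase that comes to 20.3 kcal/mol. With the dispersion term left off, we find a barrier in electronic energy above the separated molecules at B3LYP/def2-SVP//B3LYP-D3(BJ)/def2-SVP in the gas phase that comes to 27.4 kcal/mol. Next on the board comes a barrier in electronic energy above the separated molecules at PBE0-D3(BJ)/def2-SVP//B3LYP-D3(BJ)/def2-SVP in the gas phase that comes to 18.3 kcal/mol. The same functional with the triple-zeta basis delivers a barrier in electronic energy above the separated molecules at PBE0-D3(BJ)/def2-TZVP//B3LYP-D3(BJ)/def2-SVP in the gas phase that comes to 20.8 kcal/mol. The remaining single point returns a barrier in electronic energy above the separated molecules at ωB97X-D/def2-SVP//B3LYP-D3(BJ)/def2-SVP in the gas phase that comes to 24.6 kcal/mol.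

Now the shifts, in the same order. In electronic energy in the gas phase, the change from B3LYP-D3(BJ)/def2-SVP to B3LYP/def2-SVP//B3LYP-D3(BJ)/def2-SVP raises the barrier, counted from the separated molecules, by 7.1 kcal/mol. In electronic energy in the gas phase, the change from B3LYP-D3(BJ)/def2-SVP to PBE0-D3(BJ)/def2-SVP//B3LYP-D3(BJ)/def2-SVP lowers the barrier, counted from the separated molecules, by 2.1 kcal/mol. In electronic energy in the gas phase, the change from B3LYP-D3(BJ)/def2-SVP to PBE0-D3(BJ)/def2-TZVP//B3LYP-D3(BJ)/def2-SVP moves the barrier, counted from the separated molecules, by 0.4 kcal/mol, which counts as about the same. In electronic energy in the gas phase, the change from B3LYP-D3(BJ)/def2-SVP to ωB97X-D/def2-SVP//B3LYP-D3(BJ)/def2-SVP raises the barrier, counted from the separated molecules, by 4.3 kcal/mol.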